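`[N-:1]=[N+:7]=[O:2].CC(C)(C)OC(=O)[CH:8]=[CH2:9]>>CC(C)(C)OC(=O)[C@H:8]1[O:2][N:7]=[N:1][CH2:9]1`

`[N-:1]=[N+:7]=[O:2].CC(C)(C)[CH:8]=[CH2:9]>>CC(C)(C)[C@H:8]1[O:2][N:7]=[N:1][CH2:9]1`

The pair shown is made of two reactions of a single class: each time, from left to right as drawn, a 1,3-dipolar cycloaddition of nitrous oxide to an alkene.

One group separates the two drawings: the tert-butoxycarbonyl member has a tert-butoxycarbonyl group on C8, and the tert-butyl member has a tert-butyl group there. On the left-hand side of each reaction stand two separate molecules: nitrous oxide, a chain of N1, N7 and O2 with N7 in the middle, and an alkene with its double bond between C8 and C9. C9 is the methylene end of that alkene. On the right-hand side stands one molecule, a five-membered ring that runs C8, O2, N7, N1, C9 and back to C8. The bookkeeping is identical for both reactions. O2-C8 forms and N1-C9 forms, two bonds that the left-hand side does not have. C8-C9 drops to a single bond, and O2-N7 drops to a single bond. The formal charges on N1 and N7 are gone on the right-hand side. The changed group sits directly on an atom whose bonds change, on both sides of the arrow. In the ring, its carbon C8 is bonded to O2 and C9.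

The four numbers rest on the structures optimised at B3LYP-D3(BJ)/def2-SVP; gas phase and electronic energy are common to the four reaction energies; two reaction energies within 1.0 kcal/mol of each other are too close to call; otherwise the more negative one is named as the lower; for both members the reaction energy is taken between the separate, relaxed molecules of the two sides, right-hand side less left-hand side.

At B3LYP-D3(BJ)/def2-SVP, -4.5 kcal/mol is computed as the reaction energy of the tert-butoxycarbonyl member, -10.6 kcal/mol as that of the tert-butyl member; the tert-butyl member's reaction energy is the lower of the two, by 6.1 kcal/mol.

At B3LYP-D3(BJ)/def2-TZVP the tert-butoxycarbonyl member shows a reaction energy of -1.2 kcal/mol, the tert-butyl member one of -6.4 kcal/mol; the two differ by 5.2 kcal/mol, with the tert-butyl member the lower.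

Subtracting the tert-butoxycarbonyl member's reaction energy from the tert-butyl member's gives the energy of a formal exchange: the tert-butyl member's reaction forwards, the tert-butoxycarbonyl member's backwards.

Between B3LYP-D3(BJ)/def2-SVP and B3LYP-D3(BJ)/def2-TZVP the shifts in reaction energy are +3.3 kcal/mol for the tert-butoxycarbonyl member, +4.2 kcal/mol for the tert-butyl member; the difference was -6.1 kcal/mol and becomes -5.2 kcal/mol: a change of 0.9 kcal/mol.

For 245 counted pairs from 216 reactions of the class, the median sizes are 3.9 kcal/mol for the shift of a reaction energy and 0.4 kcal/mol for the change of a difference; in eight pairs out of ten the change stays at 0.8 kcal/mol or less; a lower member is named at B3LYP-D3(BJ)/def2-SVP in 179 pairs; at B3LYP-D3(BJ)/def2-TZVP that member stays lower in 162, gives way in none, and the call is too close in 17; the pairs counted for the class include this pair.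

On a further pair from this class, take the difference as it stands at B3LYP-D3(BJ)/def2-SVP and use that value at B3LYP-D3(BJ)/def2-TZVP: eight pairs out of ten stay within 0.8 kcal/mol; the lower member stays the lower in 162 of 179 pairs that can be ranked; for a single reaction energy the median shift is 3.9 kcal/mol: at least twice a difference's 0.4 kcal/mol; the accuracy of either level is not what these counts test.

This pair: a change of 0.9 kcal/mol in the difference, outside the 0.8 kcal/mol that covers eight pairs in ten; and the tert-butyl member keeps the lower reaction energy from B3LYP-D3(BJ)/def2-SVP to B3LYP-D3(BJ)/def2-TZVP.

How often such an estimate holds was counted on some computed cases of the class; for further cases it may hold less often.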